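`[n:5]1[o:3][cH:4][n:9][c:1]1[CH3:7]`

What do you see on the drawn ring? It has five atoms, and only one of them carries a carbon substituent. That atom is C1, which bears the methyl group C7 and stands between N5 and N9. N5 carries no group of its own, and its two ring neighbours are C1 and O3. N9 is bare as well, and its two ring neighbours are C1 and C4. C4 holds the only ring hydrogen and links N9 to O3. So the methyl group sits right next to N5, and O3 sits on the other side of N5. Here is the reaction as drawn: `[n:5]1[o:3][cH:4][n:9][c:1]1[CH3:7]>>[N:5](=[C:1]=[N:9][CH:4]=[O:3])[CH3:7]`.

What must happen to get from the left side to the right side? C7 has to end up on N5, so C7-N5 forms and C7-C1 breaks. N5-O3 breaks too, and the ring is open. Now read the chain on the right. C1 has a double bond to N5 and a double bond to N9. C4 has a single bond to N9 and a double bond to O3, which gives a formyl group at the end of the chain.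

Which of these changes comes on the scene when? Here is what the forecaster reasoned from the structures. The forecaster reasoned that the nitrogen-oxygen bond would be the weakest link in the ring. It reasoned that N5-O3 should therefore be the natural bond to stretch first. As that bond stretched, N5 should become electron poor, and that should invite the methyl group over from C1. C1 should meanwhile gain from building its second double bond toward N9. The forecaster concluded that N5-O3 would change before C7-N5. The forecaster argued that a methyl group should be a poor migrating group and that the ring should resist being taken apart. The forecaster inferred its figure for the barrier from these two costs. The forecaster pictured the transition state as central in overall geometry. The forecaster expected two stages around one saddle, with ring opening and then methyl transfer.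

Now walk the path yourself. The level is B3LYP-D3(BJ)/def2-SVP in the gas phase and the energies are given in electronic energy, unless something else is named; a barrier is counted from the minimum at the reactant end of the path. Bond orders are Wiberg bond orders in the IAO basis. You need to watch three bonds: the new bond C7-N5, the old bond C7-C1 and the ring bond N5-O3. Take a point on the climb and compare all three there. At 26% of the stretch of the path in which the bonds change the electronic energy at B3LYP-D3(BJ)/def2-SVP in the gas phase is 38.9 kcal/mol above the minimum at the reactant end of the path, with C7-N5 at 2.28 Å (bond order 0.07), C7-C1 at 1.53 Å (0.93), N5-O3 at 2.17 Å (0.56).

Where is the top? The transition state lies at 51% of the stretch of the path in which the bonds change. The climb to that point comes to a 54.5 kcal/mol barrier in electronic energy above the minimum at the reactant end of the path at B3LYP-D3(BJ)/def2-SVP in the gas phase. Beside it stands a 55.5 kcal/mol barrier in electronic energy above the minimum at the reactant end of the path at ωB97M-V/def2-TZVP//B3LYP-D3(BJ)/def2-SVP in the gas phase. On the height of that climb, the blind forecast of 55.0 kcal/mol for the barrier in electronic energy above the minimum at the reactant end of the path at B3LYP-D3(BJ)/def2-SVP in the gas phase was 0.5 kcal/mol too high, which counts as a hit.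

How do your three bonds stand at the top? N5-O3 is further along than C7-N5 at the transition state, and N5-O3 is further along than C7-C1 at the transition state. C7-C1 and C7-N5 are about equally far along at the transition state. Now the position of the saddle: the blind forecast that the transition state would be central holds: judged by how far the bond changes have come, the transition state is central.

Do the bonds change together or one after the other? Give each bond its own mark on the path, the place where it has gone through the middle of its change. N5-O3 reaches half of its change at 26% of the stretch of the path in which the bonds change. C7-C1 reaches half of its change at 58% of that stretch. C7-N5 reaches half of its change at 60% of that stretch. Along the path N5-O3 changes before C7-C1. Along the path C7-C1 and C7-N5 change together. Turning to the ring bond and the new bond, the blind forecast that N5-O3 would change before C7-N5 along the path holds: along the path N5-O3 changes before C7-N5. The forecast that the path would run in two stages does not hold: along the path the bonds change in one stage.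

Now cross to the other side of the top and stay with the same three bonds. Has C7 arrived on N5? At 97% of the stretch of the path in which the bonds change the electronic energy at B3LYP-D3(BJ)/def2-SVP in the gas phase is 19.8 kcal/mol above the minimum at the reactant end of the path, with C7-N5 at 1.50 Å (bond order 0.90), C7-C1 at 2.12 Å (0.07), N5-O3 at 3.23 Å (0.04). At 97% of that stretch the path is not yet at its end: the energy there lies 26.9 kcal/mol above the minimum at the product end of the path. The calculation gives a reaction energy of -7.1 kcal/mol in electronic energy between the minima at the two ends of the path at B3LYP-D3(BJ)/def2-SVP in the gas phase.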